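`C[C:6](C)=[S+:4][O-:1].C[C:2]#[C:8]c1cccc(Cl)c1`

Which bonds have to be made and broken among C6, C2, O1 and C8, and what becomes of S4? You can read it off the step as drawn: `C[C:6](C)=[S+:4][O-:1].C[C:2]#[C:8]c1cccc(Cl)c1>>C[C:6]1(C)[S:4][O:1][C:8](c2cccc(Cl)c2)=[C:2]1C`. As drawn, from left to right, this step is a 1,3-dipolar cycloaddition of a sulfine (a thiocarbonyl oxide) to an alkyne.

Start with the left side, where two separate molecules stand. The sulfine `C[C:6](C)=[S+:4][O-:1]` is a chain of C6, S4 and O1. C6 carries two methyl groups and a double bond to S4, S4 bears a formal plus charge, and O1, at the end of the chain, bears a formal minus charge. The alkyne `C[C:2]#[C:8]c1cccc(Cl)c1` has the triple bond C2-C8, with a methyl group on C2 and a phenyl ring on C8; that ring has a chlorine at a meta position.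

What is new on the right? Two bonds form. C6-C2 joins the sulfine carbon to the methyl-bearing alkyne carbon, and O1-C8 joins the sulfine oxygen to the aryl-bearing alkyne carbon. And what is gone? No pair of bonded atoms comes apart here. C6-S4 drops to a single bond, and C2-C8 is a double bond on the product side. The formal charges on S4 and O1 are gone too.

The right side is one molecule, `C[C:2]1=[C:8](c2cccc(Cl)c2)[O:1][S:4][C:6]1(C)C`, with a five-membered ring that runs C6, S4, O1, C8, C2. What sits on that ring? C6 has its two methyl groups, C2 its methyl group and C8 its chlorinated phenyl ring.

The comparison is of electronic energies in the gas phase; each reaction energy is taken between the separate, relaxed molecules of the two sides; the geometries come from B3LYP-D3(BJ)/def2-SVP and stay the same at both levels. The reaction energy of this step is -44.4 kcal/mol at B3LYP/def2-SVP, -54.6 kcal/mol at B3LYP-D3(BJ)/def2-SVP, a shift of -10.2 kcal/mol. In this class, with 679 steps counted, the median shift is -8.7 kcal/mol and eight of ten fall between -10.6 kcal/mol and -6.5 kcal/mol; this step is among those counted and lies inside that span. Given a further step of the class, its reaction energy at B3LYP/def2-SVP less 8.7 kcal/mol stands for the one at B3LYP-D3(BJ)/def2-SVP, give or take 2.2 kcal/mol, as far as that span reaches from the median; it is the shift's spread that the margin measures: how near either level comes to the true value is another matter. Worked on this step, -44.4 kcal/mol less 8.7 kcal/mol makes -53.1 kcal/mol; the calculation at B3LYP-D3(BJ)/def2-SVP has -54.6 kcal/mol, a gap of 1.5 kcal/mol, inside the margin. Oxidised sulfur needs a larger basis than def2-SVP. This step's reaction energy is better taken from ωB97M-V/def2-TZVP, which on the same geometries gives -45.0 kcal/mol.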